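I need two new bonds in `c1csc([C:9]#[N+:7][O-:6])c1.C1CC[C:3](=[S:2])CC1>>c1csc([C:9]2=[N:7][O:6][C:3]3(CCCCC3)[S:2]2)c1`: C9-S2 and O6-C3. Nothing drawn breaks outright. S2-C3 drops to a single bond. C9-N7 drops to a double bond. I note that and move on.

As drawn, from left to right, this step is a 1,3-dipolar cycloaddition of a nitrile oxide to a thiocarbonyl group.

Partner A is `[O-:6][N+:7]#[C:9]c1cccs1`, which bears O6, N7 and C9, and partner B is `[S:2]=[C:3]1CCCCC1`, which bears S2 and C3. Now the neighbours. C9 carries the thiophene ring. C3 belongs to a six-membered carbon ring, and that ring survives intact. The new ring has five atoms: C9, N7, O6, C3 and S2. C3 ends up shared by both rings.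

I have three open questions. Do the bonds change in a single stage? Does one new bond run ahead of the other? Which pairing of frontier orbitals has the narrower gap?

I start with the path. Along the path the bonds change in one stage. The saddle point has a single imaginary frequency of 290i cm-1. I want to know how that motion divides between the new bonds. Of the stretching of the two forming bonds in the imaginary mode, C9-S2 makes up 49%.

How long are the new bonds at the saddle point? The optimised structure has 2.48 Å for C9-S2 and 2.28 Å for O6-C3 at the transition state. I set those beside the finished ring, with a C9-S2 distance of 1.78 Å at the product end of the path and an O6-C3 distance of 1.43 Å.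

Distances alone leave me short, and I want bond orders next. For those, the charges are IAO charges and the bond orders are of Wiberg's kind, in the IAO basis, at B3LYP-D3(BJ)/def2-SVP. The bond order of C9-S2 at the transition state, 0.26, and that of O6-C3, 0.22, are about the same. The two forming bonds have made 24% of their change in bond order on average at the transition state. C9-S2 and O6-C3 are about equally far along at the transition state. This is an early transition state.

What about the bonds of the two partners? The same structure carries a bond order of 2.09 for C9-N7 at the transition state, with a bond order of 1.57 for S2-C3 and a bond order of 1.39 for O6-N7.

Now the orbitals. I take each HOMO against the other partner's LUMO. The gap from the HOMO of partner A to the LUMO of partner B at B3LYP-D3(BJ)/def2-SVP, 4.5 eV, is larger than the gap from the HOMO of partner B to the LUMO of partner A at B3LYP-D3(BJ)/def2-SVP, 4.0 eV.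

That settles the structure, and I turn to energy. How high is the climb? For all of this, here the level is ωB97M-V/def2-TZVP//B3LYP-D3(BJ)/def2-SVP in the gas phase, energies are told in free energy (harmonic, 1 atm) and a barrier is measured from the complex of the two partners, save where something else is named. The calculation gives a barrier of 12.6 kcal/mol in free energy (harmonic, 1 atm) above the complex of the two partners at ωB97M-V/def2-TZVP//B3LYP-D3(BJ)/def2-SVP in the gas phase.

One thing remains, the end of the step. The closed ring lies at a reaction energy that comes to -37.1 kcal/mol in free energy (harmonic, 1 atm) between the minima at the two ends of the path at ωB97M-V/def2-TZVP//B3LYP-D3(BJ)/def2-SVP in the gas phase.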